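`C[C:6](=[O:3])[N:9](C)[Si:1](C)(C)C(F)(F)F`

One swap separates the two structures: the group on Si1. In the trifluoromethyl member, Si1 carries a carbon with three fluorines, `C[C:6](=[O:3])[N:9](C)[Si:1](C)(C)C(F)(F)F`. In the 3-furyl member, a furan ring carbon takes that place, `C[C:6](=[O:3])[N:9](C)[Si:1](C)(C)c1ccoc1`. The two methyl groups on Si1, the methyl on N9 and the methyl on C6 are common to both.

Now the step, drawn for the trifluoromethyl member: `C[C:6](=[O:3])[N:9](C)[Si:1](C)(C)C(F)(F)F>>C/[C:6]([O:3][Si:1](C)(C)C(F)(F)F)=[N:9]\C`. The silyl group moves from nitrogen to oxygen. Si1-O3 forms and Si1-N9 breaks, while N9-C6 rises to a double bond and C6-O3 drops to a single bond. The 3-furyl member has the identical bond changes: `C[C:6](=[O:3])[N:9](C)[Si:1](C)(C)c1ccoc1>>C/[C:6]([O:3][Si:1](C)(C)c1ccoc1)=[N:9]\C`. Si1 gains one bond and loses one, and the swapped group sits directly on that reacting atom.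

Open questions for these notes. What does the swap do to the barrier? At the transition state, what happens to each of the two bonds at Si1? Where does each member end up in energy?

Energies need a convention, and here it is: energies are given in electronic energy at ωB97M-V/def2-TZVP//B3LYP-D3(BJ)/def2-SVP in the gas phase, unless something else is named, and a barrier is counted from the reactant at its lowest located minimum. For the effect of the swap, going from the 3-furyl member to the trifluoromethyl member lowers the barrier in electronic energy above the reactant at its lowest located minimum at ωB97M-V/def2-TZVP//B3LYP-D3(BJ)/def2-SVP in the gas phase by 2.1 kcal/mol, from 15.7 kcal/mol to 13.6 kcal/mol.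

On to the saddle points. Both reacting bonds end on Si1, right where the group was changed. Take Si1-N9, the bond that breaks. How long is it in each member? Si1-N9 at the transition state of the 3-furyl member, 2.02 Å, is longer than that bond at the transition state of the trifluoromethyl member, 1.98 Å.

Then Si1-O3, the bond that forms, seen beside its partner. The 3-furyl member shows Si1-O3 at 1.98 Å and Si1-N9 at 2.02 Å at the transition state of the 3-furyl member. The trifluoromethyl member has Si1-O3 at 1.98 Å and Si1-N9 at 1.98 Å at the transition state of the trifluoromethyl member.

How far has each bond come? For the bookkeeping, bond orders are Wiberg bond orders in the IAO basis, at B3LYP-D3(BJ)/def2-SVP. Setting the two saddle points side by side, the two members are about the same in the Si1-O3 distance, the share of its change in bond order that Si1-O3 has made and the share of its change in bond order that Si1-N9 has made, all at the transition state. As for the place of the saddle point on the path, the transition state is central in both members.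

Where does the step end? Both products carry the silyl group on O3, with the double bond now between C6 and N9. For the energy of that end point, the reaction energy in electronic energy between the separate, relaxed molecules of the two sides at ωB97M-V/def2-TZVP//B3LYP-D3(BJ)/def2-SVP in the gas phase for the 3-furyl member, 3.2 kcal/mol, and that for the trifluoromethyl member, 3.7 kcal/mol, are about the same.

Last, a second pair of barriers to set beside the opening figures: the barrier in electronic energy above the reactant at its lowest located minimum at B3LYP-D3(BJ)/def2-SVP in the gas phase for the 3-furyl member, 18.3 kcal/mol, is higher than that for the trifluoromethyl member, 15.8 kcal/mol.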